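`Cl[C:5]1=[CH:7]CCC[C@@H:9]1[N:1]=[N+:4]=[N-:3]`

A: Start with the ring as drawn. It has six atoms. Three methylene groups link C7 to C9. C5 carries the chlorine and is double-bonded to C7, which carries one hydrogen. C9 is bonded to C5, carries one hydrogen and holds the azide group through N1. The chain runs N1, N4, N3, with the positive formal charge on N4 and the negative one on N3.

B: Then C5 stands between C9 and C7, and the chlorine sits on that middle carbon. What does the arrow do to this?

A: Written out, the step is `Cl[C:5]1=[CH:7]CCC[C@@H:9]1[N:1]=[N+:4]=[N-:3]>>Cl[C:5]1=[CH:9]CCC[C@H:7]1[N:3]=[N+:4]=[N-:1]`. On the right, C7 holds the azide group through N3, C5 keeps the chlorine, and C9, with its one hydrogen, is double-bonded to C5. The negative formal charge now stands on N1.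

B: Which bonds change as drawn?

A: N3-C7 forms and N1-C9 breaks. C5-C7 drops to a single bond, and C9-C5 rises to a double bond.

B: Which class of step is this?

A: As drawn, from left to right, this step is a [3,3]-sigmatropic shift of an allylic azide (Winstein rearrangement). The two sides of this step are mirror images of one molecule, which a drawing without stereo marks does not show: the step is degenerate.

B: What do the numbers rest on?

A: Energies are given in electronic energy at B3LYP-D3(BJ)/def2-SVP in the gas phase, unless something else is named, and a barrier is counted from the minimum at the reactant end of the path. Charges are IAO charges and bond orders are Wiberg bond orders in the IAO basis.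

B: Now look at N3-C7 and N1-C9 on the path.

A: 1% into the stretch of the path in which the bonds change, the electronic energy at B3LYP-D3(BJ)/def2-SVP in the gas phase stands at 8.9 kcal/mol above the minimum at the reactant end of the path; N3-C7 is 2.71 Å long (bond order 0.03), N1-C9 is 1.54 Å long (0.86).

B: Where does the transition state lie?

A: The transition state comes at 50% of the stretch of the path in which the bonds change.

B: How far have the bond changes come there?

A: Judged by how far the bond changes have come at the transition state, 50% on average (under 40% early, over 60% late), the transition state is central; the per cent of the stretch says where it lies on the way, which is another measure.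

B: How high is the barrier?

A: The calculation gives a 25.3 kcal/mol barrier in electronic energy above the minimum at the reactant end of the path at B3LYP-D3(BJ)/def2-SVP in the gas phase. Beside it stands a 27.7 kcal/mol barrier in electronic energy above the minimum at the reactant end of the path at ωB97M-V/def2-TZVP//B3LYP-D3(BJ)/def2-SVP in the gas phase.

B: Do N1-C9 and N3-C7 change together or one after the other?

A: Along the path N1-C9 changes before N3-C7. Along the path the bonds change in one stage.

B: Where is each of the two bonds half changed?

A: N1-C9 is half changed at 38% of the stretch of the path in which the bonds change, and N3-C7 is half changed at 62% of that stretch.

B: Which of the two has come further at the transition state?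

A: At the transition state, N3-C7 is less advanced than N1-C9.

B: Beyond the transition state, look again at N3-C7 and N1-C9.

A: 75% into the stretch of the path in which the bonds change, the electronic energy at B3LYP-D3(BJ)/def2-SVP in the gas phase stands at 19.4 kcal/mol above the minimum at the reactant end of the path; N3-C7 is 1.81 Å long (bond order 0.64), N1-C9 is 2.42 Å long (0.12). The point at 75% of that stretch is not the path's end: its energy stands 19.4 kcal/mol above the minimum at the product end of the path. For the whole step there is a reaction energy of 0.0 kcal/mol in electronic energy between the minima at the two ends of the path at B3LYP-D3(BJ)/def2-SVP in the gas phase.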